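`C/[N:4]=[N+:2](\C)[N-:1]C(=O)C(F)(F)F.c1ccc([C:7]#[CH:5])nc1>>C[N:4]1[N:2](C)[N:1](C(=O)C(F)(F)F)[CH:5]=[C:7]1c1ccccn1`

`C/[N:4]=[N+:2](\C)[N-:1]C(=O)C(F)(F)F.COC[C:7]#[CH:5]>>COC[C:7]1=[CH:5][N:1](C(=O)C(F)(F)F)[N:2](C)[N:4]1C`

Each of the two reactions drawn here, read from left to right, is a 1,3-dipolar cycloaddition of an azimine to an alkyne.

One group is swapped between the two drawings, and it sits on the alkyne. The 2-pyridyl member carries a pyridine ring at C7, joined through the ring carbon next to the ring nitrogen. The methoxymethyl member carries at the same atom a methylene group joined to an oxygen that bears a methyl group. The azimine is the same molecule in both members, a chain of three nitrogens. N4 bears a methyl group and is double-bonded to N2, which bears another methyl group and a formal positive charge. N1 bears the formal negative charge and a trifluoroacetyl group. In each alkyne, C5 is the terminal carbon with its hydrogen, and C7 is the inner carbon. In both members, N4-C7 forms and N1-C5 forms, and no bond breaks as drawn. N4-N2 drops to a single bond, and C7-C5, a triple bond in the alkyne, is a double bond in the product. The changed group stands directly on a reacting atom: C7 takes on the new bond to N4. Each product is a five-membered ring of three nitrogens and two carbons, with methyl groups on N4 and N2, the trifluoroacetyl group on N1, the hydrogen on C5 and the member's own group on C7.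

The barriers are given at B3LYP-D3(BJ)/def2-SVP, in the gas phase, all of them; both members' barriers are counted from the separated molecules; no lower barrier is named where the two lie within 1.0 kcal/mol; each structure is optimised at B3LYP-D3(BJ)/def2-SVP, and the harmonic frequencies are computed on it at the same level; a free energy here means 298.15 K and an ideal gas at 1 atm for every molecule; two freely moving molecules have become one body at the saddle point, which trades translation and rotation for vibration, and the free energy counts this trade where the electronic energy does not. For the 2-pyridyl member the barrier in electronic energy is 2.3 kcal/mol, for the methoxymethyl member it is 4.3 kcal/mol; the gap is 2.0 kcal/mol, and the lower barrier is the 2-pyridyl member's. In free energy one finds a barrier of 16.5 kcal/mol for the 2-pyridyl member and of 18.7 kcal/mol for the methoxymethyl member: the 2-pyridyl member has the lower barrier, by 2.2 kcal/mol. The 2-pyridyl member's barrier moves by +14.2 kcal/mol from electronic energy to free energy, the methoxymethyl member's by +14.4 kcal/mol; the gap between the two, counted as the methoxymethyl member's barrier less the 2-pyridyl member's, changes from +2.0 kcal/mol to +2.2 kcal/mol, by 0.2 kcal/mol. Taking the counted pairs of the class together, 532 pairs of 359 reactions, the median size of a barrier's move is 13.1 kcal/mol, that of a gap's move 0.5 kcal/mol; 1.0 kcal/mol or less is the move of eight gaps in ten; among the 355 pairs with a called gap in electronic energy the order is the same in free energy for 315, the other way round for 1 and too close to call for 39; this pair is one of those counted. For a further pair of this class, carry the gap over from electronic energy to free energy unchanged and allow 1.0 kcal/mol, which covers eight cases of ten; the barriers themselves move at least twice as far: 13.1 kcal/mol in the median against 0.5 kcal/mol; these numbers are on the change of the kind of energy alone, not on how true the harmonic treatment is. The gap of this pair moves by 0.2 kcal/mol, which lies within the 1.0 kcal/mol that covers eight cases of ten; the order of the two holds, with the 2-pyridyl member the lower in electronic energy as in free energy.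

How often such an estimate holds was counted on some computed cases of the class; for further cases it may hold less often.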